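Student: How does the open chain `O=CCCN=O` turn into the ring compound `O=NOC1CC1` in a single step, and what does that step cost?

Tutor: Let us begin at the reactant end, with the chain as it is drawn. With labels it is `O=[N:3][CH2:9]C[CH:1]=[O:6]`. The nitroso nitrogen N3 is bonded to the methylene carbon C9. One further methylene group links C9 to the aldehyde carbon C1, and C1 carries the carbonyl oxygen O6 through a double bond. Now look at the product, `O=[N:3][O:6][CH:1]1C[CH2:9]1`. There C9 and C1 are bonded to each other, so that these two carbons and the methylene group between them make a ring of three carbons. O6 is still on C1, and it now carries N3.

Setting the two drawings side by side tells us what has to happen. C9-C1 forms, and this closes the carbon ring. N3-O6 forms, which hands the nitroso group to the oxygen. C9-N3 breaks. C1-O6 drops to a single bond. The four reacting atoms C9, N3, O6 and C1 form a ring of four atoms at the transition state.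

That leaves several things open. Where on the path does the transition state lie? Do the bond changes come in one go or in separate stages? How high is the barrier? We walk along the path and take these up as we come to them.

Two conventions are needed for the walk: the charges are IAO charges and the bond orders are of Wiberg's kind, in the IAO basis. As for energies, unless something else is named, an energy here is an electronic energy at B3LYP-D3(BJ)/def2-SVP in the gas phase, and a barrier is counted from the minimum at the reactant end of the path.

Look at the two gaps that must close and at the carbon-nitrogen bond near the start of the stretch: 1% into the stretch of the path in which the bonds change, the electronic energy at B3LYP-D3(BJ)/def2-SVP in the gas phase stands at 15.6 kcal/mol above the minimum at the reactant end of the path; C9-C1 is 2.36 Å long (bond order 0.02), N3-O6 is 2.52 Å long (0.02), C9-N3 is 1.70 Å long (0.87).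

How are the bond changes spread over the path? The calculation finds that along the path the bonds change in one stage.

Next, where is the top? In the computed path, the transition state lies at 54% of the stretch of the path in which the bonds change, and judged by how far the bond changes have come, the transition state is central. At that place the same three contacts are worth reading again: 54% into the stretch of the path in which the bonds change, the electronic energy at B3LYP-D3(BJ)/def2-SVP in the gas phase stands at 50.3 kcal/mol above the minimum at the reactant end of the path; C9-C1 is 1.88 Å long (bond order 0.47), N3-O6 is 1.98 Å long (0.37), C9-N3 is 2.40 Å long (0.32). For the nitroso group, which is leaving one atom and arriving at another, there is one comparison to be had: at the transition state, N3-O6 is less advanced than C9-N3.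

Now your question about the cost. The top of the path corresponds to a barrier in electronic energy above the minimum at the reactant end of the path at B3LYP-D3(BJ)/def2-SVP in the gas phase that comes to 50.3 kcal/mol. On the same geometries, the second method yields a barrier in electronic energy above the minimum at the reactant end of the path at ωB97M-V/def2-TZVP//B3LYP-D3(BJ)/def2-SVP in the gas phase that comes to 57.2 kcal/mol.

What remains is the product end. Look there at the ring bond, at the link from the oxygen to the nitroso nitrogen, and at the distance between the old partners C9 and N3: 99% into the stretch of the path in which the bonds change, the electronic energy at B3LYP-D3(BJ)/def2-SVP in the gas phase stands at 30.7 kcal/mol above the minimum at the reactant end of the path; C9-C1 is 1.51 Å long (bond order 0.97), N3-O6 is 1.50 Å long (0.89), C9-N3 is 2.91 Å long (0.01).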